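`CC(C)(C)[C:3]1=[CH:6]CCC[C@@H:9]1[N:8]=[N+:1]=[N-:4]`

You have two bonds to deal with here, N4-C6 to make and N8-C9 to break, and the drawing names both: `CC(C)(C)[C:3]1=[CH:6]CCC[C@@H:9]1[N:8]=[N+:1]=[N-:4]>>CC(C)(C)[C:3]1=[CH:9]CCC[C@H:6]1[N:4]=[N+:1]=[N-:8]`. As drawn, from left to right, this step is a [3,3]-sigmatropic shift of an allylic azide (Winstein rearrangement). The two sides of this step are mirror images of one molecule, which a drawing without stereo marks does not show: the step is degenerate.

What is the reactant? It is a ring of six carbon atoms, and three methylene groups link C6 to C9 along one side of it. C3 carries a tert-butyl group and is double-bonded to C6, which carries one hydrogen. C9 is joined to C3 by a single bond and carries one hydrogen and the azide chain, attached through N8. How does that chain run? It runs from N8 through the middle atom N1 to the terminal atom N4, and N4 is the end that bonds to C6. What is new in the product? C6 now bears one hydrogen and the azide chain, attached through N4, with N8 as the terminal atom. C3-C6 drops to a single bond, and C9-C3 rises to a double bond, with C9 bearing one hydrogen.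

Both barriers start from the reactant at its lowest located minimum; B3LYP-D3(BJ)/def2-SVP, gas phase, is the level of geometries, harmonic frequencies and energies alike; in this class one molecule passes through the saddle point. No vibration is ever at rest; what all of them keep at absolute zero is the zero-point energy, and its change enters the barrier. A correction of -1.3 kcal/mol leads from this step's barrier of 23.5 kcal/mol in electronic energy to 22.2 kcal/mol with zero-point energy. A median correction of -1.3 kcal/mol comes from 141 counted steps of the class; the range -1.6 kcal/mol to -1.1 kcal/mol covers four of five; the step told here lies inside that range. The class's lesson for a further step: electronic barrier less 1.3 kcal/mol for the barrier with zero-point energy; a margin of 0.3 kcal/mol covered at least four in five counted steps. For this step the median correction gives 22.2 kcal/mol, the computed barrier 22.2 kcal/mol: a gap of 0.0 kcal/mol, inside the margin.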